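Begin with what the drawing tells you about the groups at the reacting atoms, and keep the whole reaction in front of you: `C[C:5]([N+](=O)[O-])=[CH2:1].FC(F)(F)[C:3](=[O:10])[O:8][OH:4]>>C[C@:5]1([N+](=O)[O-])[CH2:1][O:4]1.FC(F)(F)[C:3]([OH:10])=[O:8]`. The step drawn here, read from left to right, is an epoxidation of an alkene by a peracid (the Prilezhaev reaction).

What sits on the alkene? Its double bond runs between C1 and C5. C1 is a methylene end, bearing two hydrogens. C5 bears a methyl group and a nitro group, so both substituents stand on the one carbon. And the peracid? Its chain runs from the carbonyl carbon C3 through O8 to O4, and O4 carries H4. C3 bears the trifluoromethyl group and a double bond to O10. You therefore have two oxygens in a row, and O4 is the end of that chain.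

Which bonds must change? Look at O4. In the reactant it is bonded to O8 and H4; in the product it is bonded to C1 and C5. So O4-O8 breaks and O4-H4 breaks, while C1-O4 forms and C5-O4 forms. What becomes of the alkene? C1-C5 drops to a single bond. Where does H4 end up? It stays with the peracid's remains: H4-O10 forms, on the oxygen that was the carbonyl oxygen. At C3, O8-C3 rises to a double bond and C3-O10 drops to a single bond, so O8 and O10 trade roles on that carbon.

What is new on the right is a ring of three atoms, C1, C5 and O4, with the methyl and nitro groups on C5, and a carboxylic acid whose hydroxyl oxygen is O10.

Both barriers count from the separated molecules, at B3LYP-D3(BJ)/def2-SVP, with geometries and harmonic frequencies of that level, as ideal gases at 298.15 K and 1 atm each; in this class two molecules meet at the saddle point. From electronic to Gibbs free energy a barrier adds three changes: zero-point energy, thermal enthalpy, and entropy times minus the temperature. A correction of +10.5 kcal/mol leads from 12.6 kcal/mol in electronic energy to 23.1 kcal/mol in free energy. By itself the entropy term is +10.9 kcal/mol: two molecules that moved freely are one unit at the saddle point, and that motion is now vibration. 177 reactions of the class are counted: their median correction is +10.8 kcal/mol, and four of five run from +10.2 kcal/mol to +11.8 kcal/mol; here it lies inside that range. A margin of 1.0 kcal/mol around the electronic barrier plus 10.8 kcal/mol took in at least four in five of these reactions: keep it for a further reaction. 12.6 kcal/mol plus 10.8 kcal/mol makes 23.4 kcal/mol; computed: 23.1 kcal/mol; the gap, 0.3 kcal/mol, lies inside the margin.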